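`C[C:6]1([OH:8])CC[CH2:7][CH2:1]1>>C[C:6](CC[CH:7]=[CH2:1])=[O:8].[H][H]`

Read off the drawing, four bonds change hands: C6-C1 breaks, C7-H7 breaks, O8-H8 breaks, and H8-H7 forms. The starting material is a five-membered carbon ring with a methyl group and a hydroxyl group on one ring carbon. The ring opens to a methyl ketone with a terminal alkene on its chain, and a molecule of dihydrogen leaves. In the calculation, the product end of the path is one complex in which the product molecules lie side by side.

In the order reactant end of the path, transition state, product end, the bonds that change have these Wiberg orders (IAO basis, at B3LYP-D3(BJ)/def2-SVP): H8-H7 0.00, 0.51, 0.99; C7-H7 0.96, 0.32, 0.00; C6-C1 0.97, 0.37, 0.00; O8-H8 0.87, 0.35, 0.01; C7-C1 1.01, 1.49, 1.97; C6-O8 0.94, 1.45, 1.87.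

C7-H7 is a carbon-hydrogen bond of a ring methylene group, and H8-H7 is the bond of the departing dihydrogen. The computed orders show that of the bonds that form or break, C7-H7, which breaks, has come furthest at the transition state, 66% of its change in bond order, and H8-H7, which forms, least, 51%. C7-H7 makes up 40% of the stretching of the four forming and breaking bonds in the transition state's imaginary mode (1277i cm-1): the largest share.

In e, and once more in the order reactant end of the path, transition state, product end, the named atoms bear these IAO charges, at B3LYP-D3(BJ)/def2-SVP: H7 0.11, -0.08, -0.03; C7 -0.24, -0.07, -0.11; C1 -0.26, -0.35, -0.30; C6 0.25, 0.31, 0.39; O8 -0.54, -0.44, -0.40; H8 0.33, 0.16, 0.02.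

H7 is the hydrogen on ring carbon C7, and it ends up bonded to the hydroxyl hydrogen H8. By the computed charges, among the named atoms H7 has become more negative by 0.19 e on the way to the transition state, more than any other. C7 is the ring carbon next to C1, and it becomes the inner carbon of the alkene. On that side of the reacting ring of six atoms, among the named atoms C7 has become more positive by 0.17 e on the way to the transition state, more than any other. Reactant end of the path, transition state, product end: in that order, the sum of the Wiberg orders of the changing bonds that end at one atom: H7 (H8-H7 and C7-H7): 0.96, 0.83, 0.99, the transition state's the lowest of the three; C7 (C7-H7 and C7-C1): 1.97, 1.81, 1.97, the transition state's the lowest of the three.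

For the ring opening with departure of H7 and H8, the calculation gives a barrier of 94.7 kcal/mol in electronic energy above the minimum at the reactant end of the path at ωB97M-V/def2-TZVP//B3LYP-D3(BJ)/def2-SVP in the gas phase.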